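Start with me at the reactant end of the path and take the whole reaction as drawn: `[H]/N=[C:4]1\O[C:6]1(C)/[CH:8]=[N:5]/N>>[H]/N=[c:4]1\o[c:6](C)[cH:8][n:5]1N`. On the left you have a three-membered ring made of C4, C6 and one oxygen atom. C4 carries a doubly bonded nitrogen, and that nitrogen carries a hydrogen. C6 carries a methyl group and a side chain: C8, joined by a double bond to N5, and N5 bears an amino group.

Now look to the right. The ring there has five members: C4, the oxygen, C6, C8 and N5. The methyl group is still on C6, the amino group is still on N5, and the doubly bonded nitrogen is still on C4. Read off the differences and you can name what has to happen. N5-C4 is a new bond, and it closes the five-membered ring. C4-C6 breaks, and the three-membered ring is lost. N5-C8 drops to a single bond, and C6-C8 rises to a double bond. Keep your eye on N5-C4 and C4-C6 from here on.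

Two things to note for everything that comes: what follows is electronic energy at B3LYP-D3(BJ)/def2-SVP in the gas phase wherever nothing else is named, with each barrier counted from the minimum at the reactant end of the path. And by bond order is meant the Wiberg bond order in the IAO basis.

Now walk the path with me. The path runs in one stage. Where do N5 and C4 stand, and what is C4-C6 like, near the start of the stretch in which the bonds change? 2% into the stretch of the path in which the bonds change, the electronic energy at B3LYP-D3(BJ)/def2-SVP in the gas phase stands at 26.0 kcal/mol above the minimum at the reactant end of the path; N5-C4 is 2.27 Å long (bond order 0.07), C4-C6 is 1.54 Å long (0.88).

Where does the transition state lie? The transition state comes at 33% of the stretch of the path in which the bonds change, and judged by how far the bond changes have come, the transition state is central. How high is it? The calculation finds a barrier in electronic energy above the minimum at the reactant end of the path at B3LYP-D3(BJ)/def2-SVP in the gas phase that comes to 49.1 kcal/mol. Next to that figure stands a barrier in electronic energy above the minimum at the reactant end of the path at ωB97M-V/def2-TZVP//B3LYP-D3(BJ)/def2-SVP in the gas phase that comes to 50.8 kcal/mol.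

What do N5-C4 and C4-C6 look like further along, past the transition state? 49% into the stretch of the path in which the bonds change, the electronic energy at B3LYP-D3(BJ)/def2-SVP in the gas phase stands at 40.0 kcal/mol above the minimum at the reactant end of the path; N5-C4 is 1.94 Å long (bond order 0.55), C4-C6 is 1.97 Å long (0.16). At 49% of that stretch the path is not yet at its end: the energy there lies 74.8 kcal/mol above the minimum at the product end of the path. Overall, the reaction comes out with a -34.8 kcal/mol reaction energy in electronic energy between the minima at the two ends of the path at B3LYP-D3(BJ)/def2-SVP in the gas phase.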